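`[CH2:1]=[N+:2]=[N-:8].FC(F)(F)[C:6]#[N:4]>>FC(F)(F)[C:6]1=[N:4][N:8]=[N:2][CH2:1]1`

`[CH2:1]=[N+:2]=[N-:8].C1COC([C:6]#[N:4])O1>>C1COC([C:6]2=[N:4][N:8]=[N:2][CH2:1]2)O1`

The pair shown is made of two reactions of a single class: each time, from left to right as drawn, a 1,3-dipolar cycloaddition of a diazo compound to a cyano group.

One group differs between these two drawings: the trifluoromethyl member carries a trifluoromethyl group on C6, and the 1,3-dioxolan-2-yl member carries a 1,3-dioxolan-2-yl group there. The left-hand side of each reaction holds two molecules. One is diazomethane, a chain of C1, N2 and N8 with a positive charge drawn on N2 and a negative charge on N8. The other is the partner with the cyano group, C6 triple-bonded to N4. The right-hand side holds one molecule, with a five-membered ring running C6, N4, N8, N2, C1 and back to C6. Reading across, the right-hand side has two bonds that the left-hand side lacks: C1-C6 and N8-N4. No link between atoms is gone, but C1-N2 drops to a single bond, C6-N4 is a double bond on the right-hand side where the left-hand side has a triple one, and the drawn charges on N2 and N8 are gone. The changed group is attached directly to C6 on both sides: on the left-hand side to the carbon of the cyano group, on the right-hand side to a ring carbon. C6 is one of the atoms whose bonds change.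

Lower means further towards the negative; at 1.0 kcal/mol or less apart, two reaction energies are too close to call; both reaction energies are defined alike: the difference between the separate, relaxed molecules of the two sides, with the left-hand side subtracted; reactants and products keep the structures optimised at B3LYP-D3(BJ)/def2-SVP, where their harmonic frequencies are computed as well; the reaction energies compared come from the single level B3LYP-D3(BJ)/def2-SVP, for the gas phase; in the zero-point-corrected energy each molecule's electronic energy is raised by the zero-point energy of its harmonic vibrations.

Taken in electronic energy, the reaction energy is -18.9 kcal/mol in the trifluoromethyl member's case and -14.7 kcal/mol in the 1,3-dioxolan-2-yl member's; the difference comes to 4.2 kcal/mol, and the lower value belongs to the trifluoromethyl member.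

For the reaction energy in the zero-point-corrected energy the calculation returns -14.6 kcal/mol for the trifluoromethyl member and -10.1 kcal/mol for the 1,3-dioxolan-2-yl member; the difference comes to 4.5 kcal/mol, and the lower value belongs to the trifluoromethyl member.

The difference, the 1,3-dioxolan-2-yl member's reaction energy less the trifluoromethyl member's, is itself a reaction energy: that of a formal exchange, the 1,3-dioxolan-2-yl member's reaction run forwards and the trifluoromethyl member's run backwards.

The step from electronic energy to the zero-point-corrected energy changes the reaction energy of the trifluoromethyl member by +4.3 kcal/mol and that of the 1,3-dioxolan-2-yl member by +4.6 kcal/mol; the difference between the two changes by 0.3 kcal/mol, from +4.2 kcal/mol to +4.5 kcal/mol.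

For this class the count runs over 50 pairs, which draw on 40 reactions: by size, reaction energies shift by 4.2 kcal/mol in the median and differences change by 0.2 kcal/mol; eight in ten differences change by no more than 0.8 kcal/mol; of 41 pairs with a lower member in electronic energy, that member is still the lower in the zero-point-corrected energy in 38, the other one in none, and the call is too close in 3; the pairs counted for the class include this pair.

Given a further pair from this class, estimate the difference in the zero-point-corrected energy by the one in electronic energy; eight times out of ten the two lie within 0.8 kcal/mol; the ranking is kept in 38 of 41 ranked pairs; one reaction energy alone shifts by 4.2 kcal/mol in the median, at least double the 0.2 kcal/mol of a difference; the accuracy of the harmonic treatment is not what these counts test.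

This pair: a change of 0.3 kcal/mol in the difference, within the 0.8 kcal/mol that covers eight pairs in ten; the ranking is the same both times: the trifluoromethyl member lies lower in electronic energy and in the zero-point-corrected energy.

How often such an estimate holds was counted on some computed cases of the class; for further cases it may hold less often.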